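Here is the step on the board: `OC[C:2]#[CH:9].C[S:5][OH:8]>>C[S@:5](/[CH:9]=[CH:2]/CO)=[O:8]`. Start with the groups around the reacting atoms. C9 is the end of the triple bond that carries one hydrogen, and C2, at the other end, carries the hydroxymethyl group. In the second molecule, S5 carries a methyl group and O8, and O8 carries H8. Now read the product: S5 holds the methyl group, O8 and C9, and C2 holds the former H8 beside the hydroxymethyl group.

As drawn, from left to right, this step is a syn addition of a sulfenic acid to an alkyne over five centres, giving the vinyl sulfoxide. Partner A is `[CH:9]#[C:2]CO`, which bears C2 and C9, and partner B is `C[S:5][OH:8]`, which bears H8, S5 and O8.

What has to change? Two bonds form, C2-H8 and C9-S5, and one breaks, O8-H8. So you have some questions to ask. Does H8 leave O8 and reach C2 in the same motion in which S5 attaches to C9? How far has each bond come at the saddle point? Which partner gives up electrons? The bond orders are of Wiberg's kind, in the IAO basis and the charges are IAO charges, at B3LYP-D3(BJ)/def2-SVP.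

What does the saddle point look like? The optimised structure has C2-H8 at 1.51 Å and C9-S5 at 2.32 Å and O8-H8 at 1.12 Å at the transition state. For scale, H8 starts out on oxygen with O8-H8 measuring 0.97 Å at the reactant end of the path, and the path ends with C2-H8 measuring 1.10 Å at the product end of the path and C9-S5 measuring 1.81 Å.

How far has each bond come? C2-H8 stands at 32% of its change in bond order at the transition state, C9-S5 stands at 48% of its change in bond order and O8-H8 stands at 33% of its change in bond order. And the two bonds to H8? Along the path O8-H8 and C2-H8 change together. Now compare the two new bonds: the bond order of C9-S5 at the transition state, 0.42, is larger than that of C2-H8, 0.31, and C9-S5 is further along than C2-H8 at the transition state.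

Where does this point lie between the two ends? The three forming and breaking bonds have made 38% of their change in bond order on average at the transition state, and this is an early transition state. What about the course of the path? Along the path the bonds change in one stage.

Who gives electrons? Partner B has given up 0.20 e of charge at the transition state, and partner A has taken up 0.20 e of charge at the transition state. Look at the atoms: S5 has 0.32 e on S5 at the reactant end of the path and 0.64 e on S5 at the transition state.

How high is the climb? Unless something else is named, barriers are counted from the separated molecules and given in free energy (low modes after Grimme, 1 M), in the gas phase, at ωB97M-V/def2-TZVP//B3LYP-D3(BJ)/def2-SVP. The calculation gives a 22.4 kcal/mol barrier at ωB97M-V/def2-TZVP//B3LYP-D3(BJ)/def2-SVP in the gas phase, in free energy (low modes after Grimme, 1 M), above the separated molecules.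

What does it cost, in electronic energy, to bend each partner into shape, and what comes back? The 18.3 kcal/mol of electronic energy to distort partner A, the 14.4 kcal/mol of electronic energy to distort partner B and the electronic interaction energy of -25.2 kcal/mol between them add up to the barrier of 7.5 kcal/mol in electronic energy above the separated molecules at B3LYP-D3(BJ)/def2-SVP in the gas phase.

And where does the step end? You arrive at a reaction energy of -19.3 kcal/mol at ωB97M-V/def2-TZVP//B3LYP-D3(BJ)/def2-SVP in the gas phase, in free energy (low modes after Grimme, 1 M), between the separate, relaxed molecules of the two sides.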